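`Fc1cccc([C:5]2=[CH:7][CH2:8][S:3][CH:9]=[CH:4]2)c1`

Before any energy, I look at what sits where on the ring. It has six members, one sulfur and five carbons. Sulfur, S3, stands between a saturated methylene carbon, C8, and an alkene carbon, C9. The one substituent on the ring is an aryl group, a phenyl ring with fluorine meta to the link, and it stands on C5. C5 is two bonds away from C8 on one side and two bonds away from C9 on the other, with C7 and C4 in between. The aryl group therefore sits on neither end of the bond that breaks. The reaction as drawn is `Fc1cccc([C:5]2=[CH:7][CH2:8][S:3][CH:9]=[CH:4]2)c1>>Fc1cccc(/[C:5]([CH:7]=[CH2:8])=[CH:4]/[CH:9]=[S:3])c1`.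

As drawn, from left to right, this step is a six-electron ring opening of a 2H-thiopyran, in which the bond from sulfur to the saturated ring carbon breaks, to an open-chain thiocarbonyl compound with a cis middle double bond.

The drawing tells me what has to change. S3-C8 breaks. S3-C9 rises to a double bond, C8-C7 rises to a double bond and C5-C4 rises to a double bond, while C7-C5 drops to a single bond and C4-C9 drops to a single bond. C8 ends as the methylene end of a vinyl branch on C5.

How high is the saddle point between these two structures, where does the open chain lie against the ring, and how far do those answers differ from one level of theory to another? The saddle point and the minima on both sides were optimised at B3LYP-D3(BJ)/def2-SVP, and every other level here is a single point on those structures.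

What follows is electronic energy at B3LYP-D3(BJ)/def2-SVP in the gas phase, with each barrier counted from the reactant at its lowest located minimum, wherever nothing else is named. The calculation finds a 22.8 kcal/mol barrier at B3LYP-D3(BJ)/def2-SVP in the gas phase, in electronic energy, above the reactant at its lowest located minimum. For the open chain against the ring, it has a 14.6 kcal/mol reaction energy at B3LYP-D3(BJ)/def2-SVP in the gas phase, in electronic energy, between the reactant and the product, each at its lowest located minimum.

What does ωB97X-D/def2-SVP make of the same saddle point? The answer is a 29.3 kcal/mol barrier at ωB97X-D/def2-SVP//B3LYP-D3(BJ)/def2-SVP in the gas phase, in electronic energy, above the reactant at its lowest located minimum. Ring and open chain stand apart by an 18.8 kcal/mol reaction energy at ωB97X-D/def2-SVP//B3LYP-D3(BJ)/def2-SVP in the gas phase, in electronic energy, between the reactant and the product, each at its lowest located minimum. In electronic energy in the gas phase, the change from B3LYP-D3(BJ)/def2-SVP to ωB97X-D/def2-SVP//B3LYP-D3(BJ)/def2-SVP raises the barrier, counted from the reactant at its lowest located minimum, by 6.5 kcal/mol.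

Next comes M06-2X/6-31G(d). Here the computed figure is a 28.9 kcal/mol barrier at M06-2X/6-31G(d)//B3LYP-D3(BJ)/def2-SVP in the gas phase, in electronic energy, above the reactant at its lowest located minimum. For the open chain, the entry is a 17.8 kcal/mol reaction energy at M06-2X/6-31G(d)//B3LYP-D3(BJ)/def2-SVP in the gas phase, in electronic energy, between the reactant and the product, each at its lowest located minimum. In electronic energy in the gas phase, the change from B3LYP-D3(BJ)/def2-SVP to M06-2X/6-31G(d)//B3LYP-D3(BJ)/def2-SVP raises the barrier, counted from the reactant at its lowest located minimum, by 6.1 kcal/mol.

Then I turn to the two levels with the def2-TZVP basis set in their names, beginning with PBE0-D3(BJ)/def2-TZVP. The saddle point carries a 28.5 kcal/mol barrier at PBE0-D3(BJ)/def2-TZVP//B3LYP-D3(BJ)/def2-SVP in the gas phase, in electronic energy, above the reactant at its lowest located minimum. The open chain comes with a 20.2 kcal/mol reaction energy at PBE0-D3(BJ)/def2-TZVP//B3LYP-D3(BJ)/def2-SVP in the gas phase, in electronic energy, between the reactant and the product, each at its lowest located minimum. In electronic energy in the gas phase, the change from B3LYP-D3(BJ)/def2-SVP to PBE0-D3(BJ)/def2-TZVP//B3LYP-D3(BJ)/def2-SVP raises the barrier, counted from the reactant at its lowest located minimum, by 5.7 kcal/mol.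

And what of ωB97M-V/def2-TZVP? On the same geometries, the calculation yields a 30.9 kcal/mol barrier at ωB97M-V/def2-TZVP//B3LYP-D3(BJ)/def2-SVP in the gas phase, in electronic energy, above the reactant at its lowest located minimum. For ring against open chain, it yields a 19.8 kcal/mol reaction energy at ωB97M-V/def2-TZVP//B3LYP-D3(BJ)/def2-SVP in the gas phase, in electronic energy, between the reactant and the product, each at its lowest located minimum. In electronic energy in the gas phase, the change from B3LYP-D3(BJ)/def2-SVP to ωB97M-V/def2-TZVP//B3LYP-D3(BJ)/def2-SVP raises the barrier, counted from the reactant at its lowest located minimum, by 8.1 kcal/mol.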